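The reactant `O=[c:7]1[nH:5][n:8][n:3][n:6]1O` is a ring of five atoms: the carbonyl carbon C7, the nitrogen N5 that bears a hydrogen, the two bare nitrogens N8 and N3, and the nitrogen N6 that bears a hydroxy group. C7 is flanked in the ring by N5 and N6 and carries the carbonyl oxygen outside it. The products are `[N-:8]=[N+:3]=[N:6]O` and `[NH:5]=[C:7]=O`, so the ring must come apart at two places. N6-C7 breaks, and N5-N8 breaks. The chain N6, N3, N8 leaves with the hydroxy group, while C7 leaves with N5 and the oxygen. No atom moves from one fragment to the other, and the reacting atoms at the transition state form a ring of five atoms.

What would one expect from the drawing alone? The forecaster reasoned that a splitting of two ring bonds without any transfer should pass through a single transition state in one stage. It thought that N5-N8 should be the weaker bond, since the lone pairs on its two nitrogens would repel each other across it. The forecaster argued that N6-C7 should be stiffer, because the carbonyl group would draw on the lone pair of N6. N5-N8 was therefore expected to change before N6-C7. The forecaster held that two sigma bonds would have to be paid for while the new pi systems of the fragments were still incomplete, and that the ring would surrender some delocalized stabilization. It reasoned that the hydroxy and carbonyl groups should weaken the ring and that the fragments should be reasonably stable, so it guessed a barrier that would be high but not extreme. The forecaster judged that bond breaking would dominate, so the transition state was expected to be late.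

For the walk along the path two conventions are needed: energies are given in electronic energy at B3LYP-D3(BJ)/def2-SVP in the gas phase, unless something else is named, and a barrier is counted from the minimum at the reactant end of the path; the bond orders are of Wiberg's kind, in the IAO basis. The place to look at the reactant end is the pair of ring bonds that will open: 1% into the stretch of the path in which the bonds change, the electronic energy at B3LYP-D3(BJ)/def2-SVP in the gas phase stands at 3.6 kcal/mol above the minimum at the reactant end of the path; N6-C7 is 1.46 Å long (bond order 0.98), N5-N8 is 1.41 Å long (1.10). On the number of stages, the blind forecast that the path would run in one stage holds: the path runs in one stage. The next thing to ask is where the top of the path lies and how high it is. On the position, the forecast that the transition state would be late holds: judged by how far the bond changes have come, the transition state is late. For the height the calculation gives a barrier of 45.4 kcal/mol in electronic energy above the minimum at the reactant end of the path at B3LYP-D3(BJ)/def2-SVP in the gas phase, and beside it a barrier of 49.9 kcal/mol in electronic energy above the minimum at the reactant end of the path at ωB97M-V/def2-TZVP//B3LYP-D3(BJ)/def2-SVP in the gas phase. Set against the first of these, the blind forecast of 38.0 kcal/mol for the barrier in electronic energy above the minimum at the reactant end of the path at B3LYP-D3(BJ)/def2-SVP in the gas phase came out 7.4 kcal/mol too low. Then comes the question of the sequence of the two bonds: the blind forecast that N5-N8 would change before N6-C7 along the path stays open: the calculation does not settle it. What remains is the product end, where the same two distances separate the fragments: 98% into the stretch of the path in which the bonds change, the electronic energy at B3LYP-D3(BJ)/def2-SVP in the gas phase stands at 34.7 kcal/mol above the minimum at the reactant end of the path; N6-C7 is 2.35 Å long (bond order 0.08), N5-N8 is 2.45 Å long (0.04).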